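Question: for the insertion of carbon monoxide `[C-]#[O+]` into the semicarbazide `CN(C)C(=O)NN` to give `CN(C)C(=O)C(=O)NN`, how high is the barrier, how long are the two changing bonds to nitrogen at the transition state, and where does that transition state lie between the two sides?

The forecaster thought at once of an amide bond that has to be given up. It reasoned that the lone pair on the dimethylamino nitrogen is shared with the neighbouring carbonyl group, and that this sharing would have to be taken apart before the nitrogen could change partners. The forecaster judged carbon monoxide a feeble nucleophile toward a carbonyl carbon that has two nitrogen neighbours feeding into it. It reasoned further that nothing like a metal or a catalyst would be there to help the new bonds. The triangular arrangement of the three reacting atoms should give poor overlap, in the forecaster's view. From these points the forecaster concluded that the climb would be of the kind expected for an unassisted insertion of carbon monoxide into a strong single bond. On the position, the forecaster argued that the two new single bonds would pay off only once the new carbonyl group is complete, so the transition state should look like the product. It therefore expected the old bond to nitrogen to be stretched beyond its normal length, and it expected the new bond to nitrogen to be made to a good part.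

Now the structures as drawn, in the labelled form `[C-:3]#[O+:4].C[N:2](C)[C:7](=O)NN>>C[N:2](C)[C:3](=[O:4])[C:7](=O)NN`. In the reactants N2 carries two methyl groups and is bonded to C7, the carbonyl carbon that also holds the hydrazine end. In the product C3 sits between N2 and C7. Thus C3-C7 forms, N2-C3 forms and N2-C7 breaks, and the three atoms N2, C3 and C7 make up a ring of three at the saddle point.

The geometry comes next. The calculation gives C3-C7 at 1.56 Å and N2-C3 at 1.83 Å and N2-C7 at 1.62 Å at the transition state. To judge how far each bond has changed a definition is needed: by bond order is meant the Wiberg bond order in the IAO basis, by charge the IAO charge, at B3LYP-D3(BJ)/def2-SVP on the data set's geometries. On the carbon-carbon bond, C3-C7 stands at 88% of its change in bond order at the transition state. On the two bonds to nitrogen, N2-C3 stands at 40% of its change in bond order, and N2-C7 stands at 40% of its change in bond order. For the whole set, the three forming and breaking bonds have made 56% of their change in bond order on average. The carbon monoxide unit itself shows a bond order of 2.14 for C3-O4.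

The energies need their convention: barriers are counted from the separate reactants, each as the data set optimised it on its own; unless something else is named they are given in electronic energy, in the gas phase, at B3LYP-D3/TZVP. The RGD1 data set reports no path followed from this saddle point at a DFT level; it assigned the saddle point to this reaction with a trained classifier; the energies, at B3LYP-D3/TZVP, are the set's own, and the bond orders and charges are ours, at B3LYP-D3(BJ)/def2-SVP on the set's geometries. For the insertion the calculation gives a barrier of 61.5 kcal/mol in electronic energy at B3LYP-D3/TZVP in the gas phase (above the separate reactants, each as the data set optimised it on its own). Between the two sides it gives a reaction energy in electronic energy at B3LYP-D3/TZVP in the gas phase (between the molecules of the two sides, each as the data set optimised it on its own) that comes to -14.1 kcal/mol. For the way back it gives a reverse barrier in electronic energy at B3LYP-D3/TZVP in the gas phase (above the product as the data set optimised it on its own) that comes to 75.6 kcal/mol.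

The verdicts, item by item. On the barrier: the blind forecast of 58.0 kcal/mol for the barrier in electronic energy at B3LYP-D3/TZVP in the gas phase (above the separate reactants, each as the data set optimised it on its own) was 3.5 kcal/mol too low. On the new bond to nitrogen: the blind forecast of 1.85 Å for N2-C3 at the transition state was 0.02 Å too long, which counts as a hit. On the old bond to nitrogen: the forecast of 1.75 Å for N2-C7 was 0.13 Å too long, which counts as a hit. On the position of the transition state: the blind forecast that the transition state would be late does not hold: the transition state is central.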